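`c12c(cccc1)n[cH:5][c:3]([NH:2][C:8]([C:1](c1c[nH]c3ccccc31)=[O:7])=[O:4])c2`

Both sides of this step carry the same bonds: the quinoline ring, the indole, the ketone carbon C1 with O7, and the amide carbon C8 with O4 all stay put.

`c12c(cccc1)n[cH:5][c:3]([NH:2][C:8]([C:1](c1c[nH]c3ccccc31)=[O:7])=[O:4])c2`

Reading the drawing, N2 holds H2, the quinoline carbon C3 and the carbonyl carbon C8, while C8 is bonded to the ketone carbon C1, which sits on the indole ring. The moving part is C8-N2. The motion is a rotation about the carbon-nitrogen bond of an N-aryl amide. The ends differ in which group on nitrogen takes which side of that bond. In the first minimum H2 stands on the side of O4, and in the second minimum C3 does. Both energies and geometries stem from the neural network potential OrbMol v2.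

Looking at the drawing alone, the forecaster read the start as the less favoured cis-type amide, with the quinoline ring pointing toward the ketone side and crowding C1 and its indole. The end looked like the usual arrangement, where H2 faces the ketone and can make a short contact with O7, and where the ring can stay flat with an ortho hydrogen near O4; the forecaster judged the step downhill, by somewhat more than for a plain anilide. For the barrier, the forecaster weighed the donation from nitrogen into C8, which had to be broken on the way. The neighbouring ketone made C8 more electron-hungry and strengthened that donation, and the electron-poor quinoline competed only a little for it. Against that, an aryl group on nitrogen tended to weaken the amide link, and an isolated molecule had no surroundings to help the polar form; with the start already uphill, the forecaster took the climb from it to be well short of the climb from the stable form. At the transition state the forecaster pictured the nitrogen out of step with the carbonyl and N2 puckering, with the axis stretching almost to a simple single bond to an acyl carbon.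

Energies are gas-phase electronic energy, measured from the starting minimum. The computation yields a 16.8 kcal/mol barrier. The barrier comes from one starting conformer. The guess of 13.0 kcal/mol for the barrier was 3.8 kcal/mol too low. The second minimum sits 8.3 kcal/mol below the first. On the end minus the start the forecaster said -4.5 kcal/mol, which is 3.8 kcal/mol too high. Seen from the other end, the step carries a barrier of 25.1 kcal/mol for the way back. The potential was trained to match ωB97M-V/def2-TZVPD.

Now the geometry along the path, atom by atom. At the transition state C8-N2 measures 1.44 Å; it is 1.36 Å in the first minimum and 1.35 Å in the second minimum. The guess for the axis at the saddle point, 1.42 Å, ended up 0.02 Å too short. Two torsions track the turn itself. The torsion O4-C8-N2-H2 reads 68° at the saddle, against about 5° in the first minimum and about 180° in the second minimum. In the first minimum the dihedral angle O4-C8-N2-C3 is about -170°, at the saddle point -60°, in the second minimum about 0°. At the saddle point H2 and C3 straddle the carbonyl plane and lean toward O4. Now the nitrogen. In the first minimum the sum of the three bond angles at N2 is 360°, at the saddle point about 340°, in the second minimum 360°. The bonds around C8 come next. At the saddle point C8-O4 is 1.20 Å; it is 1.22 Å in the first minimum and 1.22 Å in the second minimum. At the saddle point C8-C1 stands at 1.54 Å; it is 1.54 Å in the first minimum and 1.55 Å in the second minimum. Then the contact with the ketone oxygen. H2···O7 goes from 3.8 Å in the first minimum to 3.6 Å in the transition structure and to 2.1 Å in the second minimum. Other rotors take part as well. N2-C3 turns as well on the way. The tilt about N2-C3, counted from flat, is about 50° in the first minimum, about 50° at the saddle and about 5° in the second minimum. A turn about C8-C1 comes with the motion. Only one of the two paths over the top was calculated.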